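`C[Si](C)(C)O[C@@:8]1(C)[CH:2]=[CH:3][C:7]1=O`

C7-C8 is the one bond that has to break in `C[Si](C)(C)O[C@@:8]1(C)[CH:2]=[CH:3][C:7]1=O>>C[Si](C)(C)O/[C:8](C)=[CH:2]/[CH:3]=[C:7]=O`, and no bond forms between atoms that were apart.

As drawn, from left to right, this step is an electrocyclic ring opening of a cyclobutenone to a vinylketene.

What stands on the left? `C[C@:8]1(O[Si](C)(C)C)[CH:2]=[CH:3][C:7]1=O` is a cyclobutenone with four carbons in its ring. Those carbons run C8, C2, C3, C7. C7 is the carbonyl carbon, joined to C8 and C3, while C2 and C3 share the ring's double bond and each carry one hydrogen.

What sits at the carbon that loses its ring bond? C8 bears a methyl group and a trimethylsilyloxy group beside its bonds to C2 and C7. These four different partners give a stereocentre, drawn with one defined configuration.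

What stands on the right? `C/[C:8](=[CH:2]\[CH:3]=[C:7]=O)O[Si](C)(C)C` is an open chain of four carbons. C7 is its ketene carbon, doubly bonded to oxygen and to C3.

Which other bonds change in the drawing? C7-C3 rises to a double bond. C2-C8 rises to a double bond. C3-C2 drops to a single bond.

What becomes of C8? In the chain it is a doubly bonded carbon bearing the methyl and trimethylsilyloxy groups, and the drawing places its oxygen trans to C3 across C2-C8.

Each reaction energy is taken between the reactant and the product, each at its lowest located minimum; electronic energies in the gas phase are used throughout; both levels are run on one set of geometries, from B3LYP-D3(BJ)/def2-SVP.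

From B3LYP-D3(BJ)/def2-SVP to B3LYP-D3(BJ)/def2-TZVP this step's reaction energy goes from -5.5 kcal/mol to -8.0 kcal/mol: the reaction energy shifts by -2.5 kcal/mol.

In this class, with 919 steps counted, the median shift is -1.8 kcal/mol, with eight of ten between -2.9 kcal/mol and -0.7 kcal/mol; this step, one of those counted, lies inside that span.

With a further step of this class in hand, take 1.8 kcal/mol off the value at B3LYP-D3(BJ)/def2-SVP, and the result estimates its reaction energy at B3LYP-D3(BJ)/def2-TZVP, give or take 1.1 kcal/mol, that span's farthest reach from its median; what the margin covers is the shift's spread among the counted steps, not the error of either level.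

Worked on this step, -5.5 kcal/mol less 1.8 kcal/mol makes -7.3 kcal/mol, where B3LYP-D3(BJ)/def2-TZVP gives -8.0 kcal/mol; the difference, 0.7 kcal/mol, is inside the margin.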